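`CC(=O)N(C)[c:9]1[cH:1][cH:12][c:4]([O:6][CH2:13][CH:11]=[CH2:5])[cH:3][cH:2]1`

Start with what you can see on the drawing. Take the ring and find C4: it carries O6, and O6 carries the allyl chain, which runs C13, C11, C5 and ends in the methylene end C5. Next to C4 stands C12, a ring carbon with one hydrogen. Across the ring from C4 sits C9, and C9 bears a nitrogen with a methyl group and an acetyl group on it.

Here is the step as drawn: `CC(=O)N(C)[c:9]1[cH:1][cH:12][c:4]([O:6][CH2:13][CH:11]=[CH2:5])[cH:3][cH:2]1>>CC(=O)N(C)[C:9]1=[CH:1][C@@H:12]([CH2:5][CH:11]=[CH2:13])[C:4](=[O:6])[CH:3]=[CH:2]1`.

As drawn, from left to right, this step is a Claisen-type [3,3]-sigmatropic rearrangement of an allyl vinyl or allyl aryl ether, sulfide or amine.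

What changes? C12-C5 forms and O6-C13 breaks. C4-O6 rises to a double bond, so C4 ends up as a carbonyl carbon. C13-C11 rises to a double bond and C11-C5 drops to a single bond. In the ring, C1-C9 and C2-C3 rise to double bonds, while C12-C1, C12-C4, C4-C3 and C9-C2 drop to single bonds. C12 keeps its hydrogen and now holds the allyl chain through C5.

What would you forecast from this alone? The forecaster reasoned that both bonds would change in one stage through a single transition state. The forecaster reasoned that the weaker bond O6-C13 should change before C12-C5 because C12 should resist the loss of the aromatic ring. It expected the transition state to lie near the middle of the path. The forecaster expected the barrier to carry the cost of losing the aromatic ring and the nitrogen across the ring to trim that cost a little.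

Now you can follow the path. Here the level is B3LYP-D3(BJ)/def2-SVP in the gas phase, energies are told in electronic energy and a barrier is measured from the minimum at the reactant end of the path, save where something else is named. Bond orders are Wiberg bond orders in the IAO basis.

Look at C12-C5 and O6-C13: 27% into the stretch of the path in which the bonds change, the electronic energy at B3LYP-D3(BJ)/def2-SVP in the gas phase stands at 25.4 kcal/mol above the minimum at the reactant end of the path; C12-C5 is 2.47 Å long (bond order 0.12), O6-C13 is 1.81 Å long (0.63).

Where does the transition state lie? 54% of the stretch of the path in which the bonds change lies before the transition state. The blind forecast that the transition state would be central holds: early or late is judged here by the bond orders: on average the two forming and breaking bonds have come 54% of their way at the transition state (early under 40%, late over 60%), which makes it central; the place on the way, in per cent of the stretch, is a second measure.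

How high is it? The calculation gives a barrier of 38.6 kcal/mol at ωB97M-V/def2-TZVP//B3LYP-D3(BJ)/def2-SVP in the gas phase, in electronic energy, above the minimum at the reactant end of the path, and beside it stands a barrier of 32.6 kcal/mol at B3LYP-D3(BJ)/def2-SVP in the gas phase, in electronic energy, above the minimum at the reactant end of the path. The blind forecast of 31.0 kcal/mol for the barrier in electronic energy above the minimum at the reactant end of the path at B3LYP-D3(BJ)/def2-SVP in the gas phase was 1.6 kcal/mol too low, which counts as a hit.

Do the two bonds change together or one after the other? The blind forecast that the path would run in one stage holds: along the path the bonds change in one stage.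

And which of them moves in the lead? The forecast that O6-C13 would change before C12-C5 along the path holds: along the path O6-C13 changes before C12-C5. In numbers, O6-C13 has made half of its change by 38% of the stretch of the path in which the bonds change; C12-C5 has made half of its change by 63% of that stretch.

Now return to C12-C5 and O6-C13: 99% into the stretch of the path in which the bonds change, the electronic energy at B3LYP-D3(BJ)/def2-SVP in the gas phase stands at 18.4 kcal/mol above the minimum at the reactant end of the path; C12-C5 is 1.64 Å long (bond order 0.87), O6-C13 is 2.55 Å long (0.04).

The point at 99% of that stretch is not the path's end: its energy stands 6.5 kcal/mol above the minimum at the product end of the path.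

The step carries a reaction energy of 11.9 kcal/mol at B3LYP-D3(BJ)/def2-SVP in the gas phase, in electronic energy, between the minima at the two ends of the path.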